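`C[CH:7](C)[S:2][S@@:9](C#N)=[O:5]`

Which number is the barrier of this step, when so many get quoted for it?

Look at the ring of five atoms in which the bonds change at the transition state: C7, S2, S9, O5 and H7. The reaction as drawn is `C[CH:7](C)[S:2][S@@:9](C#N)=[O:5]>>C[C:7](C)=[S:2].N#C[S:9][OH:5]`. Read across the arrow, H7 leaves C7 and ends on O5: the H7-O5 bond forms, the H7-C7 bond breaks and the S2-S9 bond breaks. C7-S2 rises to a double bond and S9-O5 drops to a single bond.

As drawn, from left to right, this step is a syn elimination of a thiosulfinate over five centres, giving a thiocarbonyl compound and a sulfenic acid.

One saddle point stands between the two sides. How high is it? Does its height stay put from one kind of energy to the next? And from which point does the count begin?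

Take one convention to begin with: energies are given in electronic energy at ωB97M-V/def2-TZVP//B3LYP-D3(BJ)/def2-SVP in the gas phase and a barrier is counted from the reactant at its lowest located minimum, unless something else is named. Here the calculation gives a barrier of 27.8 kcal/mol in electronic energy above the reactant at its lowest located minimum at ωB97M-V/def2-TZVP//B3LYP-D3(BJ)/def2-SVP in the gas phase.

Now go through the other kinds of energy in turn. Zero-point energy is the vibrational energy a molecule keeps in its lowest quantum state. With that term included, the step has a barrier of 24.4 kcal/mol in electronic energy with zero-point energy above the reactant at its lowest located minimum at ωB97M-V/def2-TZVP//B3LYP-D3(BJ)/def2-SVP in the gas phase. Enthalpy comes next, with a barrier of 24.1 kcal/mol in enthalpy above the reactant at its lowest located minimum at ωB97M-V/def2-TZVP//B3LYP-D3(BJ)/def2-SVP in the gas phase. Free energy brings a barrier of 24.9 kcal/mol in free energy (harmonic, 1 atm) above the reactant at its lowest located minimum at ωB97M-V/def2-TZVP//B3LYP-D3(BJ)/def2-SVP in the gas phase. Change the treatment of the low modes, and the step has a barrier of 24.6 kcal/mol in free energy (low modes after Grimme, 1 atm) above the reactant at its lowest located minimum at ωB97M-V/def2-TZVP//B3LYP-D3(BJ)/def2-SVP in the gas phase.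

What of the standard state? With the other standard state, the harmonic treatment leaves a barrier of 24.9 kcal/mol in free energy (harmonic, 1 M) above the reactant at its lowest located minimum at ωB97M-V/def2-TZVP//B3LYP-D3(BJ)/def2-SVP in the gas phase. The low-mode treatment then gives a barrier of 24.6 kcal/mol in free energy (low modes after Grimme, 1 M) above the reactant at its lowest located minimum at ωB97M-V/def2-TZVP//B3LYP-D3(BJ)/def2-SVP in the gas phase.

The frequencies behind all these terms belong to the geometry calculation, and the shifts can also be read at that level alone. At B3LYP-D3(BJ)/def2-SVP in the gas phase, free energy (low modes after Grimme, 1 atm) in place of electronic energy lowers the barrier, counted from the reactant at its lowest located minimum, by 3.2 kcal/mol.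

Now the starting point. This step has one reactant molecule, and the count so far begins at its lowest located minimum. The path itself begins at a minimum of its own at the reactant end, and that is a second starting point. Counted from there, the calculation has a barrier of 27.8 kcal/mol in electronic energy above the minimum at the reactant end of the path at ωB97M-V/def2-TZVP//B3LYP-D3(BJ)/def2-SVP in the gas phase.

Where does the step lead? It ends at `CC(C)=S` and `N#CSO`.

The step shows a -14.7 kcal/mol reaction energy in electronic energy between the minima at the two ends of the path at B3LYP-D3(BJ)/def2-SVP in the gas phase.

The step has a -3.8 kcal/mol reaction energy in electronic energy between the minima at the two ends of the path at ωB97M-V/def2-TZVP//B3LYP-D3(BJ)/def2-SVP in the gas phase.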